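I read the structures first: `C[C:2]1=[C:3](c2cccnc2)[CH2:6]C[CH2:9]1>>C[C:2]1=[CH:9]C[CH:6]=[C:3]1c1cccnc1.[H][H]`. C2 carries a methyl group. C3 carries a pyridyl group. C2 and C3 share the ring double bond. C9 stands next to C2 and holds H9. C6 stands next to C3 and holds H6. A single methylene group links C6 and C9.

The step drawn here, read from left to right, is a loss of dihydrogen from a five-membered ring (a 1,4-elimination across the ring).

I commit to the bookkeeping. H6-H9 forms. H6-C6 breaks. C9-H9 breaks. C6-C3 rises to a double bond. C2-C9 rises to a double bond. C3-C2 drops to a single bond.

What would one expect from these structures? The forecaster reasoned that the two hydrogens would pass to each other in a single smooth stage. The forecaster judged the step to be uphill. The forecaster concluded that this cost would govern the barrier. The forecaster argued that H9 and H6 would have to come close while both carbon-hydrogen bonds were stretched. The transition state should therefore be late, with H6-H9 largely formed. The two ends of the ring should also differ. The forecaster mistakenly thought that loosening H6-C6 would let electron density spread onto the pyridyl ring at C3; that ring sits on the middle carbon of the developing allyl unit, so the density would spread to C2 instead. On that mistaken premise, the methyl-bearing C2 was thought to be poorer at taking up such density. H6-C6 should therefore lengthen ahead of C9-H9.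

Now I need my conventions. The setting, unless another is named: electronic energy, B3LYP-D3(BJ)/def2-SVP, the gas phase, with a barrier measured from the minimum at the reactant end of the path. By bond order is meant the Wiberg bond order in the IAO basis, by charge the IAO charge.

I follow H6-C6, C9-H9 and H6-H9 along the path. 25% of the way along the stretch of the path in which the bonds change, the electronic energy at B3LYP-D3(BJ)/def2-SVP in the gas phase lies 53.5 kcal/mol above the minimum at the reactant end of the path; H6-H9 measures 1.22 Å (bond order 0.21), H6-C6 measures 1.40 Å (0.67), C9-H9 measures 1.41 Å (0.66).

Where does the transition state lie? The transition state is reached at 41% of the stretch of the path in which the bonds change.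

How high is that saddle point? The calculation offers a barrier that comes to 64.7 kcal/mol above the minimum at the reactant end of the path, in electronic energy at ωB97M-V/def2-TZVP//B3LYP-D3(BJ)/def2-SVP in the gas phase. It also offers a barrier that comes to 61.0 kcal/mol above the minimum at the reactant end of the path, in electronic energy at B3LYP-D3(BJ)/def2-SVP in the gas phase. The blind forecast of 68.0 kcal/mol for the barrier in electronic energy above the minimum at the reactant end of the path at B3LYP-D3(BJ)/def2-SVP in the gas phase came out 7.0 kcal/mol too high.

How far have the bond changes come at the saddle point? The blind forecast that the transition state would be late does not hold: judged by how far the bond changes have come at the transition state, 55% on average (under 40% early, over 60% late), the transition state is central; the per cent of the stretch says where it lies on the way, which is another measure.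

Do H6-C6 and C9-H9 change together or one after the other? The blind forecast that H6-C6 would change before C9-H9 along the path does not hold: along the path C9-H9 and H6-C6 change together. I check the two midpoints. C9-H9 reaches half of its change at 36% of the stretch of the path in which the bonds change, and H6-C6 reaches half of its change at 37% of that stretch. I check the saddle point as well. At the transition state, C9-H9 and H6-C6 are about equally far along.

How many stages does the path run through? The blind forecast that the path would run in one stage holds: along the path the bonds change in one stage.

I look once more at H6-H9, H6-C6 and C9-H9. 75% of the way along the stretch of the path in which the bonds change, the electronic energy at B3LYP-D3(BJ)/def2-SVP in the gas phase lies 51.3 kcal/mol above the minimum at the reactant end of the path; H6-H9 measures 0.78 Å (bond order 0.85), H6-C6 measures 1.92 Å (0.10), C9-H9 measures 1.94 Å (0.09). At 75% of that stretch the path is not yet at its end: the energy there lies 19.3 kcal/mol above the minimum at the product end of the path. For the whole step the calculation gives a 32.0 kcal/mol reaction energy between the minima at the two ends of the path, in electronic energy at B3LYP-D3(BJ)/def2-SVP in the gas phase.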